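We start at the reactant end of the path, with every bond as drawn, and we write the whole step on the board: `CC[N:7]=[N+:8]=[N-:4].CCC[C:5]#[C:1]C>>CCC[c:5]1[n:4][n:8][n:7](CC)[c:1]1C`. As drawn, from left to right, this step is a 1,3-dipolar cycloaddition of an azide to an alkyne.

Let us read the two partners atom by atom. The azide `CC[N:7]=[N+:8]=[N-:4]` is a chain of three nitrogens. N7 carries the ethyl group and is drawn with a double bond to N8; N8 carries the formal positive charge and is drawn with a double bond to N4; N4 is the terminal nitrogen and carries the formal negative charge. The alkyne `CCC[C:5]#[C:1]C` has its triple bond between C1 and C5: C1 carries a methyl group, C5 a propyl chain. On the right, in `CCC[c:5]1[n:4][n:8][n:7](CC)[c:1]1C`, N7, N8, N4, C5 and C1 stand in one ring of five atoms, with the ethyl group on N7, the methyl group on C1 and the propyl chain on C5.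

Two bonds form, and the labels say which: N7-C1 joins the nitrogen with the ethyl group to the carbon with the methyl group, and N4-C5 joins the terminal nitrogen to the carbon with the propyl chain. Every atom joined to a neighbour on the left is still joined to it on the right.

From here on we want energies and bond orders along the path. The level is B3LYP-D3(BJ)/def2-SVP in the gas phase, the energies are given in electronic energy and a barrier is counted from the complex of the two partners, unless something else is named. Bond orders are Wiberg bond orders in the IAO basis. The path runs in one stage.

Where does the transition state lie? The transition state lies at 29% of the stretch of the path in which the bonds change. We now fix our eyes on the two pairs of atoms in the new bonds, N7 with C1 and N4 with C5. 29% of the way along the stretch of the path in which the bonds change, the electronic energy at B3LYP-D3(BJ)/def2-SVP in the gas phase lies 21.4 kcal/mol above the complex of the two partners; N7-C1 measures 2.23 Å (bond order 0.25), N4-C5 measures 2.16 Å (0.30).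

How high is the barrier? The calculation gives a barrier that comes to 21.4 kcal/mol above the complex of the two partners, in electronic energy at B3LYP-D3(BJ)/def2-SVP in the gas phase, and next to it stands a barrier that comes to 25.2 kcal/mol above the complex of the two partners, in electronic energy at ωB97M-V/def2-TZVP//B3LYP-D3(BJ)/def2-SVP in the gas phase.

How far have the two forming bonds come at the transition state? The two forming bonds have made 21% of their change in bond order at the transition state, on average: by that measure (under 40% early, over 60% late) it is early; where it lies on the way, in per cent of the stretch, is another measure.

We then go on along the stretch and stay with N7-C1 and N4-C5. 96% of the way along the stretch of the path in which the bonds change, the electronic energy at B3LYP-D3(BJ)/def2-SVP in the gas phase lies 46.0 kcal/mol below the complex of the two partners; N7-C1 measures 1.47 Å (bond order 1.14), N4-C5 measures 1.41 Å (1.24). The path goes on beyond the point at 96% of that stretch: the energy there is still 21.6 kcal/mol above the minimum at the product end of the path. We close with a -67.6 kcal/mol reaction energy between the minima at the two ends of the path, in electronic energy at B3LYP-D3(BJ)/def2-SVP in the gas phase.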